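Question: for the splitting of `C[CH:2]1[NH:4][CH:3](C)[CH:5](N)[CH:9]1C` into `C/C=[NH+]\[CH-]C` and `C/C=C\N`, how high is the barrier at each level applied to the same set of optimised structures?

Answer. At the saddle point the reacting atoms C3, N4, C2, C9 and C5 form a ring of five atoms, and every bond that changes lies in it. With labels the step is `C[CH:3]1[NH:4][CH:2](C)[CH:9](C)[CH:5]1N>>C[CH-:3]/[NH+:4]=[CH:2]\C.C/[CH:9]=[CH:5]\N`. In the reactant, N4 carries one hydrogen and joins C3 and C2, each of which bears a methyl group. C9 bears a methyl group, C5 bears the amino group, and these two carbons are bonded to each other. C5-C3 breaks and C2-C9 breaks. These two cuts separate the molecule into a fragment of C3, N4 and C2 and a fragment of C9 and C5. In the second fragment C5-C9 rises to a double bond. In the drawn product `C[CH-:3]/[NH+:4]=[CH:2]\C`, N4 has a formal positive charge, C3 a formal negative charge, and C2-N4 rises to a double bond.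

What does it cost to cut two carbon-carbon single bonds and leave a fragment with separated formal charges? How far does the answer depend on the level named with it? Before any energy is quoted the convention has to be fixed: barriers are counted from the minimum at the reactant end of the path; unless something else is named they are given in electronic energy, in the gas phase, at B3LYP-D3(BJ)/def2-SVP. All other levels are single points on those structures.

The starting value is a barrier of 62.7 kcal/mol in electronic energy above the minimum at the reactant end of the path at B3LYP-D3(BJ)/def2-SVP in the gas phase, and the products' end of the path lies at a reaction energy in electronic energy between the minima at the two ends of the path at B3LYP-D3(BJ)/def2-SVP in the gas phase that comes to 49.2 kcal/mol. What does the dispersion term contribute? Leaving it out, the calculation returns a barrier of 63.5 kcal/mol in electronic energy above the minimum at the reactant end of the path at B3LYP/def2-SVP//B3LYP-D3(BJ)/def2-SVP in the gas phase; at B3LYP-D3(BJ)/def2-SVP, in electronic energy, the D3(BJ) dispersion term moves the barrier, counted from the minimum at the reactant end of the path, by 0.8 kcal/mol, which counts as about the same.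

Next come the two levels with the other basis set. One of them yields a barrier of 70.6 kcal/mol in electronic energy above the minimum at the reactant end of the path at M06-2X/def2-TZVP//B3LYP-D3(BJ)/def2-SVP in the gas phase, beside a reaction energy in electronic energy between the minima at the two ends of the path at M06-2X/def2-TZVP//B3LYP-D3(BJ)/def2-SVP in the gas phase that comes to 58.4 kcal/mol. As for the shift, in electronic energy in the gas phase, the change from B3LYP-D3(BJ)/def2-SVP to M06-2X/def2-TZVP//B3LYP-D3(BJ)/def2-SVP raises the barrier, counted from the minimum at the reactant end of the path, by 7.9 kcal/mol.

The remaining level has a barrier of 74.9 kcal/mol in electronic energy above the minimum at the reactant end of the path at ωB97M-V/def2-TZVP//B3LYP-D3(BJ)/def2-SVP in the gas phase, with a reaction energy in electronic energy between the minima at the two ends of the path at ωB97M-V/def2-TZVP//B3LYP-D3(BJ)/def2-SVP in the gas phase that comes to 62.1 kcal/mol. Against the starting value, in electronic energy in the gas phase, the change from B3LYP-D3(BJ)/def2-SVP to ωB97M-V/def2-TZVP//B3LYP-D3(BJ)/def2-SVP raises the barrier, counted from the minimum at the reactant end of the path, by 12.2 kcal/mol.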